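The question: how high is the barrier to opening the sulfur ring in the reaction below, and how far does that number differ from level to level on one set of optimised geometries?

The reaction as drawn is `C[C:4]1(C)[CH:3]=[CH:7][C:5](c2cc(F)cc(F)c2)=[CH:6][S:2]1>>C[C:4](C)=[CH:3]/[CH:7]=[C:5](/c1cc(F)cc(F)c1)[CH:6]=[S:2]`. In the reactant, S2 is bonded to C4 and to C6. C4 is a saturated ring carbon that carries two methyl groups, and its other ring neighbour is C3. C6 bears one hydrogen and is doubly bonded to C5, and C5 carries the difluorophenyl group. The reactant's ring has six members: S2, C4, C3, C7, C5 and C6. The step drawn here, read from left to right, is a six-electron ring opening of a 2H-thiopyran, in which the bond from sulfur to the saturated ring carbon breaks, to an open-chain thiocarbonyl compound with a cis middle double bond. Reading the two sides of the drawing, S2-C4 breaks. S2-C6, C4-C3 and C7-C5 each rise to a double bond, while C3-C7 and C5-C6 each drop to a single bond. The open chain has C4 with its two methyl groups at one end and S2 at the other.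

The saddle point of this step and the minima on both sides were optimised at B3LYP-D3(BJ)/def2-SVP. Every other level is a single point on those geometries. How high is the barrier at the level of the geometries? What does each other level give? What reaction energy comes with each level? By how much does each level shift the barrier?

The setting, unless another is named: electronic energy, B3LYP-D3(BJ)/def2-SVP, the gas phase; a barrier is measured from the reactant at its lowest located minimum. For breaking S2-C4, the calculation finds a 23.9 kcal/mol barrier at B3LYP-D3(BJ)/def2-SVP in the gas phase, in electronic energy, above the reactant at its lowest located minimum. Another basis set with that functional gives a 23.2 kcal/mol barrier at B3LYP-D3(BJ)/6-31G(d)//B3LYP-D3(BJ)/def2-SVP in the gas phase, in electronic energy, above the reactant at its lowest located minimum. The next functional brings a 29.5 kcal/mol barrier at M06-2X/6-311+G(d,p)//B3LYP-D3(BJ)/def2-SVP in the gas phase, in electronic energy, above the reactant at its lowest located minimum. A third functional comes with two basis sets, and the first of them gives a 29.1 kcal/mol barrier at ωB97X-D/6-311+G(d,p)//B3LYP-D3(BJ)/def2-SVP in the gas phase, in electronic energy, above the reactant at its lowest located minimum. Its second basis set gives a 29.7 kcal/mol barrier at ωB97X-D/def2-SVP//B3LYP-D3(BJ)/def2-SVP in the gas phase, in electronic energy, above the reactant at its lowest located minimum. The last functional brings a 31.9 kcal/mol barrier at ωB97M-V/def2-TZVP//B3LYP-D3(BJ)/def2-SVP in the gas phase, in electronic energy, above the reactant at its lowest located minimum.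

Now the reaction energies, in the same order of levels. Opening the ring to the thiocarbonyl chain comes with a reaction energy of 13.8 kcal/mol at B3LYP-D3(BJ)/def2-SVP in the gas phase, in electronic energy, between the reactant and the product, each at its lowest located minimum. The second basis set of that functional gives a reaction energy of 12.3 kcal/mol at B3LYP-D3(BJ)/6-31G(d)//B3LYP-D3(BJ)/def2-SVP in the gas phase, in electronic energy, between the reactant and the product, each at its lowest located minimum. The next functional brings a reaction energy of 17.9 kcal/mol at M06-2X/6-311+G(d,p)//B3LYP-D3(BJ)/def2-SVP in the gas phase, in electronic energy, between the reactant and the product, each at its lowest located minimum. The third functional gives a reaction energy of 16.7 kcal/mol at ωB97X-D/6-311+G(d,p)//B3LYP-D3(BJ)/def2-SVP in the gas phase, in electronic energy, between the reactant and the product, each at its lowest located minimum. With its second basis set, the step has a reaction energy of 17.8 kcal/mol at ωB97X-D/def2-SVP//B3LYP-D3(BJ)/def2-SVP in the gas phase, in electronic energy, between the reactant and the product, each at its lowest located minimum. The last functional brings a reaction energy of 19.8 kcal/mol at ωB97M-V/def2-TZVP//B3LYP-D3(BJ)/def2-SVP in the gas phase, in electronic energy, between the reactant and the product, each at its lowest located minimum.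

The shifts against the level of the geometries come in that order too. For the change of basis set, in electronic energy in the gas phase, the change from B3LYP-D3(BJ)/def2-SVP to B3LYP-D3(BJ)/6-31G(d)//B3LYP-D3(BJ)/def2-SVP moves the barrier, counted from the reactant at its lowest located minimum, by 0.7 kcal/mol, which counts as about the same. For the next functional, in electronic energy in the gas phase, the change from B3LYP-D3(BJ)/def2-SVP to M06-2X/6-311+G(d,p)//B3LYP-D3(BJ)/def2-SVP raises the barrier, counted from the reactant at its lowest located minimum, by 5.6 kcal/mol. With the third functional and its first basis set, in electronic energy in the gas phase, the change from B3LYP-D3(BJ)/def2-SVP to ωB97X-D/6-311+G(d,p)//B3LYP-D3(BJ)/def2-SVP raises the barrier, counted from the reactant at its lowest located minimum, by 5.2 kcal/mol. With its second basis set, in electronic energy in the gas phase, the change from B3LYP-D3(BJ)/def2-SVP to ωB97X-D/def2-SVP//B3LYP-D3(BJ)/def2-SVP raises the barrier, counted from the reactant at its lowest located minimum, by 5.8 kcal/mol. For the last functional, in electronic energy in the gas phase, the change from B3LYP-D3(BJ)/def2-SVP to ωB97M-V/def2-TZVP//B3LYP-D3(BJ)/def2-SVP raises the barrier, counted from the reactant at its lowest located minimum, by 8.0 kcal/mol.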